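In the step `C[Si](C)(C)[N:9]=[N+:7]=[N-:4].COC[C:1]#[CH:3]>>COC[c:1]1[n:4][n:7][n:9]([Si](C)(C)C)[cH:3]1`, which bonds change between which atoms, and what barrier does the step have? The azide `C[Si](C)(C)[N:9]=[N+:7]=[N-:4]` carries a trimethylsilyl group on N9, the nitrogen at one end of its chain of three nitrogens; N7 stands in the middle with the formal positive charge, and N4 stands at the other end with the formal negative charge and bears no substituent. The alkyne `[CH:3]#[C:1]COC` has its triple bond between C1 and C3: C1 bears a methoxymethyl group, a methylene joined through oxygen to a methyl group, and C3 bears a hydrogen. The step drawn here, read from left to right, is a 1,3-dipolar cycloaddition of an azide to an alkyne. Two bonds form between the two molecules. N9-C3 forms, joining the silylated nitrogen to the carbon that bears the hydrogen. N4-C1 forms, joining the unsubstituted end of the azide to the carbon that bears the methoxymethyl group. Every atom of the two reactants stands in the product, and no group changes its place. In the azide, N9-N7 and N7-N4 are drawn as double bonds, and in the alkyne, C3-C1 is drawn as a triple bond; in the product all three stand as bonds of the ring. The product `COC[c:1]1[cH:3][n:9]([Si](C)(C)C)[n:7][n:4]1` is drawn without formal charges and holds a new five-membered ring of three nitrogens and two carbons, in the sequence C1, N4, N7, N9, C3. In it N9 keeps the trimethylsilyl group, C3 its hydrogen and C1 its methoxymethyl group. Electronic energies in the gas phase, barriers from the separated molecules; both levels on geometries from B3LYP-D3(BJ)/def2-SVP. The barrier of this step: 15.0 kcal/mol at B3LYP-D3(BJ)/def2-SVP; 18.8 kcal/mol at B3LYP-D3(BJ)/def2-TZVP; the move, +3.8 kcal/mol. The class's own record, 125 steps computed alike: a median move of +3.6 kcal/mol, eight of ten from +3.0 kcal/mol to +4.8 kcal/mol: this step lies inside that span. Add the class's median to a barrier at B3LYP-D3(BJ)/def2-SVP: in eight of ten or more of these steps the sum lay within 1.2 kcal/mol of the barrier at B3LYP-D3(BJ)/def2-TZVP; on a next step of the class allow for as much. This step's own sum, 18.6 kcal/mol, misses its barrier at B3LYP-D3(BJ)/def2-TZVP by 0.2 kcal/mol: within the allowance.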